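How high is the barrier for this step, `COc1ccc(/[C:6]([CH3:7])=[CH:3]/[CH:2]=[O:9])cc1>>COc1ccc([C:6](=[CH2:7])/[CH:3]=[CH:2]\[OH:9])cc1`, and how close can a person come to it from the structures alone?

The forecaster thought that H7 would cross from C7 to O9 in one move, bridging carbon and oxygen in a cyclic array. As drawn, from left to right, this step is a [1,5] sigmatropic shift of hydrogen from a methyl group, cis to the carbonyl group, to the oxygen of an enone or enal, giving a dienol.

Before going on, let us read the drawing atom by atom. On the left, C6 carries the methoxyphenyl ring and the methyl carbon C7, and it is double-bonded to C3. C3 is joined to C2, and C2 is the carbonyl carbon that bears O9. H7 is one of the three hydrogens of the methyl group. On the right, the former H7 sits on O9, and the ring with its methoxy group is drawn just as before. The H7-C7 bond breaks and the H7-O9 bond forms. Along the chain the double bonds trade places: C7-C6 rises to a double bond and C3-C2 rises to a double bond, while C6-C3 drops to a single bond and C2-O9 drops to a single bond.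

Now the reasoning toward a number. The forecaster reasoned that a strong carbon-hydrogen bond would have to be largely broken while the conjugated framework reorganised, and it reasoned that the forming oxygen-hydrogen bond would repay only a part of that at the saddle point. It expected the methoxyphenyl group on C6 to lower the barrier somewhat through donation. The forecaster expected the carbon-hydrogen bond to be stretched well beyond its normal length, and it expected the oxygen-hydrogen bond to be still noticeably longer than in the product. The forecaster reasoned that the dienol would lie uphill of the enal, yet it judged that the transition state would be central in bond-order terms.

Let us turn now to the calculation, one question at a time, and take the height of the climb to begin with. For all the energies that come, here the level is ωB97M-V/def2-TZVP//B3LYP-D3(BJ)/def2-SVP in the gas phase, energies are told in free energy (harmonic, 1 atm) and a barrier is measured from the reactant at its lowest located minimum, save where something else is named. The calculation gives a 26.1 kcal/mol barrier at ωB97M-V/def2-TZVP//B3LYP-D3(BJ)/def2-SVP in the gas phase, in free energy (harmonic, 1 atm), above the reactant at its lowest located minimum. The blind forecast of 36.0 kcal/mol for the barrier in free energy (harmonic, 1 atm) above the reactant at its lowest located minimum at ωB97M-V/def2-TZVP//B3LYP-D3(BJ)/def2-SVP in the gas phase turned out 9.9 kcal/mol too high. The whole step, from one end to the other, carries a reaction energy of 8.5 kcal/mol at ωB97M-V/def2-TZVP//B3LYP-D3(BJ)/def2-SVP in the gas phase, in free energy (harmonic, 1 atm), between the reactant and the product, each at its lowest located minimum.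

Next, look at the top of the climb itself. The optimised structure there has a single imaginary frequency of 1766i cm-1, and the path has a single stage. Follow the hydrogen on its way. It begins on C7, with an H7-C7 distance of 1.09 Å at the reactant end of the path. The saddle point has an H7-C7 distance of 1.40 Å at the transition state, and the forecast of 1.40 Å for H7-C7 turned out exactly right, which counts as a hit. Now the oxygen side of the journey. The finished bond has an H7-O9 distance of 0.97 Å at the product end of the path, and the saddle point has an H7-O9 distance of 1.24 Å at the transition state. The forecast of 1.27 Å for H7-O9 turned out 0.03 Å too long, which counts as a hit.

Lengths tell us where the hydrogen stands, and bond orders tell us how far the electrons have gone with it. For these, the charges are IAO charges and the bond orders are of Wiberg's kind, in the IAO basis, at B3LYP-D3(BJ)/def2-SVP. In the chain, the transition state has C7-C6 with a bond order of 1.35 at the transition state and C6-C3 with a bond order of 1.32. Toward the carbonyl end stand C3-C2 with a bond order of 1.43 and C2-O9 with a bond order of 1.42. The hydrogen's own two bonds stand at H7-C7 with a bond order of 0.43 and H7-O9 with a bond order of 0.43. Put as progress, H7-C7 has covered 56% of the way to its product bond order, and H7-O9 has covered 51% of the way to its product bond order. On average the two forming and breaking bonds stand at 53% of their change in bond order. The transfer has a synchronicity of 0.96 at the transition state. In the motion over the top, of the stretching of the two forming and breaking bonds in the imaginary mode, H7-O9 makes up 53%. As to the look of the transition state, the blind forecast that the transition state would be central holds: the transition state is central.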